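What the forecaster could see were the two structures, the bonds that change, the level, the medium and the question asked; it could see no number of the calculation. The step as drawn is `Clc1cccc(S[C:6]([O:8][CH2:3][CH:5]=[CH2:4])=[S:2])c1>>Clc1cccc(S[C:6](=[O:8])[S:2][CH2:4][CH:5]=[CH2:3])c1`. The step drawn here, read from left to right, is a concerted [3,3] rearrangement of an O-allylic thiono compound to the S-allylic thiolo compound.

In the reactant, C6 is bonded to the sulfur of the chlorinated arylthio group, to O8 and, by a double bond, to S2. O8 carries the allyl chain, with C3 on oxygen, C5 in the middle and C4 at the terminal end, and a double bond joins C5 and C4. In the product, C6 holds a double bond to O8, S2 carries the chain through C4, and the double bond of the chain joins C3 and C5. The arylthio sulfur stays on C6 on both sides. The S2-C4 bond forms and the O8-C3 bond breaks. C6-O8 rises to a double bond, S2-C6 drops to a single bond, C3-C5 rises to a double bond and C5-C4 drops to a single bond. At the transition state the reacting atoms S2, C6, O8, C3, C5 and C4 form a ring of six atoms, and its shape is a boat: they lie roughly as in the boat form of cyclohexane, and not as in its chair form.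

The forecaster reasoned that the carbon-oxygen double bond gained should be far stronger than the carbon-sulfur double bond lost. It judged that exchanging an oxygen-allyl single bond for a sulfur-allyl one would cost less than that gain. It concluded that the driving force would be large. It reasoned that a product lying well below the reactant should bring an early transition state. The O8-C3 bond should be only moderately stretched there, and the S2-C4 bond should still be long. The forecaster argued that the size of sulfur would leave the partial S2-C4 bond considerably longer than the partial O8-C3 bond, even at roughly equal progress in bond order. For the boat arrangement, the forecaster expected eclipsing along the allyl fragment and a close approach of S2 to the alkene hydrogens. It reasoned that these costs should place the boat somewhat above the chair, and it judged the barrier of the boat accordingly.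

The energies come next. Energies are given in electronic energy at ωB97M-V/def2-TZVP//B3LYP-D3(BJ)/def2-SVP in the gas phase, unless something else is named, and a barrier is counted from the reactant at its lowest located minimum. Between the two sides of the step stands a -13.4 kcal/mol reaction energy in electronic energy between the separate, relaxed molecules of the two sides at ωB97M-V/def2-TZVP//B3LYP-D3(BJ)/def2-SVP in the gas phase. With the saddle point and the minima on both sides kept as optimised at B3LYP-D3(BJ)/def2-SVP, the barrier in electronic energy above the reactant at its lowest located minimum in the gas phase comes to 25.3 kcal/mol at B3LYP-D3(BJ)/def2-SVP, 23.9 kcal/mol at B3LYP-D3(BJ)/6-31G(d), 28.7 kcal/mol at PBE0-D3(BJ)/def2-SVP, 32.1 kcal/mol at ωB97X-D/def2-SVP and 30.8 kcal/mol at ωB97M-V/def2-TZVP. The blind forecast of 30.0 kcal/mol for the barrier in electronic energy above the reactant at its lowest located minimum at ωB97M-V/def2-TZVP//B3LYP-D3(BJ)/def2-SVP in the gas phase was 0.8 kcal/mol too low, which counts as a hit.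

The geometry of the breaking bond starts from an O8-C3 distance of 1.45 Å at the reactant end of the path and reaches an O8-C3 distance of 1.90 Å at the transition state. The forecast of 1.95 Å for O8-C3 was 0.05 Å too long, which counts as a hit. The forming bond ends with an S2-C4 distance of 1.85 Å at the product end of the path, and the optimised structure of the saddle region has an S2-C4 distance of 2.65 Å at the transition state. The forecast of 2.60 Å for S2-C4 was 0.05 Å too short, which counts as a hit.

The charges are IAO charges and the bond orders are of Wiberg's kind, in the IAO basis, at B3LYP-D3(BJ)/def2-SVP. The transition state has O8-C3 with a bond order of 0.42 at the transition state and S2-C4 with a bond order of 0.27. The two bonds at C6 appear as C6-O8 with a bond order of 1.45 and S2-C6 with a bond order of 1.40. The allyl chain has C3-C5 with a bond order of 1.34 and C5-C4 with a bond order of 1.59. On oxygen, the path runs from O8 with a charge of -0.29 e at the reactant end of the path to O8 with a charge of -0.37 e at the transition state. On sulfur, it runs from S2 with a charge of -0.17 e at the reactant end of the path to S2 with a charge of -0.16 e at the transition state. At the terminal carbon of the chain, it runs from C4 with a charge of -0.26 e at the reactant end of the path to C4 with a charge of -0.18 e at the transition state.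

The progress of the two bonds that form and break is the remaining question. O8-C3 has covered 52% of the way to its product bond order, and S2-C4 has covered 28% of the way to its product bond order. Along the path S2-C4 lags behind O8-C3, and the path runs in one stage. In the mean, the two forming and breaking bonds have made 40% of their change in bond order on average at the transition state. As for the position of the saddle point on the path, the blind forecast that the transition state would be early holds: the transition state is early.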